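Before any energy, what can be read from the drawing alone? The azide `Fc1cccc([N:6]=[N+:7]=[N-:3])c1` has a meta-fluorophenyl ring on N6, N7 in the middle of the chain, and N3 at its end with no group at all. As drawn, N7 bears the positive formal charge and N3 the negative one. The alkene `CC(=O)O[CH:9]=[CH2:4]` has the acetoxy group on C9, joined through its oxygen, and C4 is a plain methylene end. Each molecule therefore has one end that bears a group and one end that does not.

What has to be settled is which end meets which. In one pairing, drawn as `Fc1cccc([N:6]=[N+:7]=[N-:3])c1.CC(=O)O[CH:9]=[CH2:4]>>CC(=O)O[C@H:9]1[N:6](c2cccc(F)c2)[N:7]=[N:3][CH2:4]1`, N6-C9 and N3-C4 form, and the aryl nitrogen ends up bonded to the acetoxy carbon. This is the substituted carbon at substituted nitrogen path, with the product `CC(=O)O[C@@H]1CN=NN1c1cccc(F)c1`. In the other pairing, drawn as `Fc1cccc([N:6]=[N+:7]=[N-:3])c1.CC(=O)O[CH:9]=[CH2:4]>>CC(=O)O[C@H:9]1[N:3]=[N:7][N:6](c2cccc(F)c2)[CH2:4]1`, N6-C4 and N3-C9 form, and the acetoxy carbon ends up at the terminal nitrogen. This is the substituted carbon at terminal nitrogen path, with the product `CC(=O)O[C@@H:9]1[CH2:4][N:6](c2cccc(F)c2)[N:7]=[N:3]1`. Both products hold a five-membered ring of three nitrogens and two carbons. In both, C9-C4 drops to a single bond, and N6-N7 drops to a single bond.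

What might be said of the choice from the structures alone? The forecaster reasoned that the acetoxy oxygen would push electron density onto C4. It thought that C4 would be the nucleophilic end and that C9 would tolerate a developing positive charge. The forecaster assumed that the fluorinated aryl ring would make the azide the electron-poor molecule. It reasoned that the larger lobe of the azide's empty orbital would lie on N3. The forecaster expected that C4 would pair with N3, and that C9 would go to N6. The forecaster argued that the rival pairing would mismatch the polarities. The forecaster argued that the aryl group on N6 would stand in the way of C9 and narrow the gap, but that the electronic matching would outweigh it. The forecaster expected that the substituted carbon at substituted nitrogen path would have the lower barrier.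

Unless the sentence names something else, read every energy as electronic energy at ωB97M-V/def2-TZVP on geometries from B3LYP-D3(BJ)/def2-SVP in the gas phase and every barrier as measured from the separated molecules. The blind forecast that the substituted carbon at substituted nitrogen path would have the lower barrier holds: the barrier in electronic energy above the separated molecules at ωB97M-V/def2-TZVP//B3LYP-D3(BJ)/def2-SVP in the gas phase on the substituted carbon at terminal nitrogen path, 21.7 kcal/mol, is higher than that on the substituted carbon at substituted nitrogen path, 17.0 kcal/mol. As for the size of the gap, the blind forecast of 3.0 kcal/mol for the gap by which the substituted carbon at substituted nitrogen path would lie below the other, both barriers taken in electronic energy above the separated molecules at ωB97M-V/def2-TZVP//B3LYP-D3(BJ)/def2-SVP in the gas phase, came out 1.7 kcal/mol too small, which counts as a hit.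

Two barrier heights still leave a question open: what do the saddle points look like? At each transition state the reacting atoms form a ring of five atoms. A measure comes in here: by bond order is meant the Wiberg bond order in the IAO basis, at B3LYP-D3(BJ)/def2-SVP. With it one can ask how far each forming bond has come. Take one saddle point at a time: N6-C9 has made 29% of its change in bond order at the transition state of the substituted carbon at substituted nitrogen path, and N3-C4 has made 41% of its change in bond order. Across the fork, N6-C4 has made 35% of its change in bond order at the transition state of the substituted carbon at terminal nitrogen path, and N3-C9 has made 36% of its change in bond order.

Do the two saddle points differ in overall progress? The mean share of their change in bond order that the two forming bonds have made at the transition state of the substituted carbon at substituted nitrogen path, 35%, and that at the transition state of the substituted carbon at terminal nitrogen path, 36%, are about the same. How evenly, then, do the two new bonds share the change at each saddle point? The synchronicity at the transition state of the substituted carbon at terminal nitrogen path, 0.99, is larger than that at the transition state of the substituted carbon at substituted nitrogen path, 0.82. And where on the path do the saddle points stand? The transition state is early in both paths.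

With the barriers and the saddle points side by side, the fork can be stated: the substituted carbon at substituted nitrogen path is favoured over the substituted carbon at terminal nitrogen path, of the paths computed, and the barrier in electronic energy above the separated molecules at ωB97M-V/def2-TZVP//B3LYP-D3(BJ)/def2-SVP in the gas phase of the substituted carbon at terminal nitrogen path lies 4.7 kcal/mol above that of the substituted carbon at substituted nitrogen path.

What about the two sides of each reaction, the separated molecules and the finished rings? The reaction energy in electronic energy between the separate, relaxed molecules of the two sides at ωB97M-V/def2-TZVP//B3LYP-D3(BJ)/def2-SVP in the gas phase on the substituted carbon at substituted nitrogen path, -34.9 kcal/mol, is lower than that on the substituted carbon at terminal nitrogen path, -31.0 kcal/mol. A last look goes to the same two saddle points, with the energies taken from the geometry calculation itself: the barrier in electronic energy above the separated molecules at B3LYP-D3(BJ)/def2-SVP in the gas phase on the substituted carbon at substituted nitrogen path, 10.6 kcal/mol, is lower than that on the substituted carbon at terminal nitrogen path, 15.5 kcal/mol.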